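`COC(=O)c1ccc(/[CH:7]=[CH:5]/[CH2:9][N:2]=[N+:8]=[N-:3])cc1>>COC(=O)c1ccc([C@@H:7]([CH:5]=[CH2:9])[N:3]=[N+:8]=[N-:2])cc1`

`CC(C)(C)/[CH:7]=[CH:5]/[CH2:9][N:2]=[N+:8]=[N-:3]>>CC(C)(C)[C@@H:7]([CH:5]=[CH2:9])[N:3]=[N+:8]=[N-:2]`

As drawn, from left to right, either reaction is a [3,3]-sigmatropic shift of an allylic azide (Winstein rearrangement).

The 4-(methoxycarbonyl)phenyl member and the tert-butyl member differ in a single group, the one on C7. In the 4-(methoxycarbonyl)phenyl member that group is a benzene ring with a methyl ester on the ring carbon opposite the one bonded to C7; in the tert-butyl member it is a quaternary carbon with three methyl groups. Each reactant is an allylic azide with a three-carbon chain: C7 and C5 share the double bond, drawn trans, C5 is joined to the methylene carbon C9, and C9 carries the azide group through N2, from which the chain of nitrogens runs through N8 to the terminal N3. The two reactions make and break the same bonds. N3-C7 forms and N2-C9 breaks. C5-C7 drops to a single bond, and C9-C5 rises to a double bond. The varied group stands directly on C7, an atom that gains a bond, and is one atom removed from C5 and two from C9. Each product carries the azide group on C7, bonded through N3, with N8 in the centre of the nitrogen chain and N2 at its terminus. C7 bears the varied group, one hydrogen, N3 and C5, and is drawn as a stereocentre. C5 and C9 form a terminal vinyl group.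

The geometries come from B3LYP-D3(BJ)/def2-SVP for both levels; both members' barriers are counted from the reactant at its lowest located minimum; no lower barrier is named where the two lie within 1.0 kcal/mol; all barriers here are electronic energies in the gas phase.

At B3LYP-D3(BJ)/def2-SVP one finds a barrier of 25.7 kcal/mol for the 4-(methoxycarbonyl)phenyl member and of 23.5 kcal/mol for the tert-butyl member: the two lie 2.2 kcal/mol apart, and the tert-butyl member has the lower barrier.

At B3LYP-D3(BJ)/def2-TZVP the calculation gives 23.2 kcal/mol for the 4-(methoxycarbonyl)phenyl member and 22.0 kcal/mol for the tert-butyl member; the tert-butyl member's is the lower by 1.2 kcal/mol.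

With the change of level the 4-(methoxycarbonyl)phenyl member's barrier moves by -2.5 kcal/mol and the tert-butyl member's by -1.5 kcal/mol; the tert-butyl member's barrier less the 4-(methoxycarbonyl)phenyl member's makes a gap of -2.2 kcal/mol before the change and of -1.2 kcal/mol after, a move of 1.0 kcal/mol.

Over 106 counted pairs, made of 82 reactions of this class, the sizes of the moves have these medians: 2.3 kcal/mol for a barrier, 0.4 kcal/mol for a gap; for eight of ten gaps the move is 0.9 kcal/mol or less; of the 92 pairs whose gap is called at B3LYP-D3(BJ)/def2-SVP, the order is kept at B3LYP-D3(BJ)/def2-TZVP by 86, turned round by none and too close to call for 6; this pair is among those counted.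

As for a further pair of this class, the gap at B3LYP-D3(BJ)/def2-SVP stands for the gap at B3LYP-D3(BJ)/def2-TZVP, give or take 0.9 kcal/mol in eight cases of ten; against a gap's 0.4 kcal/mol, a barrier's own median move is 2.3 kcal/mol: twice as much or more; none of these numbers says how accurate either level is.

Worked on this pair: a move of 1.0 kcal/mol, beyond the 0.9 kcal/mol that eight of ten keep; the pair's order holds: the tert-butyl member has the lower barrier at B3LYP-D3(BJ)/def2-SVP and at B3LYP-D3(BJ)/def2-TZVP.

How often such an estimate holds was counted on some computed cases of the class; for further cases it may hold less often.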